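At the reactant end of the path the partners are `CC(=O)OCC(COC(C)=O)=[O+][O-]` and `CO`, and the step as drawn runs `CC(=O)OC[C:5](COC(C)=O)=[O+:1][O-:4].C[OH:9]>>CC(=O)OC[C:5](COC(C)=O)([O:1][OH:4])[O:9]C`. As drawn, from left to right, this step is a gas-phase addition of the O-H bond of a single water or alcohol molecule across a carbonyl oxide. In the carbonyl oxide, C5 carries two methylene arms, each joined through oxygen to an acetyl group, and a double bond to O1. O1 bears the formal positive charge and is singly bonded to O4, which bears the formal negative charge. In the alcohol, methanol, O9 is bonded to a methyl group and to H9. The drawing calls for these changes: C5-O9 forms, O4-H9 forms, and O9-H9 breaks, while C5-O1 drops to a single bond. In the drawn product C5 has four single bonds, to the two arms, to O9 and to O1. The chain from O1 through O4 ends in H9, so the hydrogen has moved from one oxygen to another, and neither oxygen bears a formal charge. The drawing fixes the two ends of the step and leaves the way between them open.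

Throughout, barriers are counted from the complex of the two partners; unless something else is named they are given in electronic energy, in the gas phase, at B3LYP-D3(BJ)/def2-SVP. In what comes next, bond orders are Wiberg bond orders in the IAO basis and charges are IAO charges. The atoms to follow are C5, O9, O4 and H9: at 1% of the stretch of the path in which the bonds change the electronic energy at B3LYP-D3(BJ)/def2-SVP in the gas phase is 4.7 kcal/mol above the complex of the two partners, with C5-O9 at 2.35 Å (bond order 0.11), O4-H9 at 1.76 Å (0.12), O9-H9 at 1.00 Å (0.75).

Where does the transition state lie? The transition state comes at 34% of the stretch of the path in which the bonds change. How high is that saddle point? The calculation finds a barrier in electronic energy above the complex of the two partners at B3LYP-D3(BJ)/def2-SVP in the gas phase that comes to 6.6 kcal/mol. Beside it stands a barrier in electronic energy above the complex of the two partners at ωB97M-V/def2-TZVP//B3LYP-D3(BJ)/def2-SVP in the gas phase that comes to 5.3 kcal/mol. How far have the bonds come at the saddle point? Judged by how far the bond changes have come at the transition state, 24% on average (under 40% early, over 60% late), the transition state is early; the per cent of the stretch says where it lies on the way, which is another measure. And of O4-H9 and O9-H9, which has come further there? At the transition state, O4-H9 and O9-H9 are about equally far along.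

The two bonds at H9 lead to the question of sequence. Do O4-H9 and O9-H9 change together or one after the other? Along the path O4-H9 and O9-H9 change together. At which place in the stretch does each of the three drawn bonds reach the middle of its change? C5-O9 reaches half of its change at 46% of the stretch of the path in which the bonds change, O4-H9 reaches half of its change at 45% of that stretch, and O9-H9 reaches half of its change at 46% of that stretch. The path runs in one stage.

The atoms to look at next are H9 and C5: at 51% of the stretch of the path in which the bonds change the electronic energy at B3LYP-D3(BJ)/def2-SVP in the gas phase is 0.3 kcal/mol below the complex of the two partners, with C5-O9 at 1.92 Å (bond order 0.56), O4-H9 at 1.07 Å (0.62), O9-H9 at 1.41 Å (0.26). The point at 51% of that stretch is not the path's end: its energy stands 31.7 kcal/mol above the minimum at the product end of the path. The step as drawn has a reaction energy of -32.0 kcal/mol in electronic energy between the minima at the two ends of the path at B3LYP-D3(BJ)/def2-SVP in the gas phase.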